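Where between the two partners and the product does the saddle point of this step lie? We write the step on the board: `C[C:9]1=[N+:6]([O-:5])CCC1.C[C:8]#[C:7]c1ccco1>>C[C@@:9]12CCC[N:6]1[O:5][C:7](c1ccco1)=[C:8]2C`. As drawn, from left to right, this step is a 1,3-dipolar cycloaddition of a nitrone to an alkyne. Partner A is `C[C:9]1=[N+:6]([O-:5])CCC1`, which bears O5, N6 and C9, and partner B is `C[C:8]#[C:7]c1ccco1`, which bears C7 and C8.

We read the drawing slowly. Partner A holds a five-membered ring. In that ring C9 carries a methyl group and is double-bonded to N6, and N6 bears a formal positive charge, while O5 on N6 bears the formal negative one. Partner B carries a furan ring on C7 and a methyl group on C8, with a triple bond between those two carbons.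

Now the product. Two bonds form, C9-C8 and O5-C7. C9-N6 drops to a single bond, and C8-C7 becomes a double bond. C9 now holds its methyl group, a ring methylene, N6 and C8. N6-O5 is drawn as a single bond on both sides.

That leaves us with open questions about the saddle point, and we need a yardstick for them. By bond order is meant the Wiberg bond order in the IAO basis, by charge the IAO charge, at B3LYP-D3(BJ)/def2-SVP.

How long are the two forming bonds there? The optimised structure has lengths of 2.20 Å for C9-C8 and 2.10 Å for O5-C7 at the transition state. How far has each one come? The bond order of C9-C8 at the transition state, 0.34, and that of O5-C7, 0.31, are about the same. C9-C8 has covered 34% of the way to its product bond order at the transition state, and O5-C7 has covered 30% of the way to its product bond order. The two forming bonds have made 32% of their change in bond order on average. We also find a synchronicity of 0.93 at the transition state.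

And the bonds already present in the partners? Here we read a bond order of 1.32 for C9-N6 at the transition state, a bond order of 2.33 for C8-C7 and a bond order of 1.23 for N6-O5.

So we can return to our opening question. The transition state is early, and the path runs in one stage.

How high is this saddle point? What follows is electronic energy at ωB97M-V/def2-TZVP on geometries from B3LYP-D3(BJ)/def2-SVP in the gas phase, with each barrier counted from the complex of the two partners, wherever nothing else is named. For our step the calculation puts a barrier of 25.0 kcal/mol in electronic energy above the complex of the two partners at ωB97M-V/def2-TZVP//B3LYP-D3(BJ)/def2-SVP in the gas phase.

What does it cost to bend each partner into shape, and what do we get back from their contact? Counted from the separated molecules, the 15.3 kcal/mol of electronic energy to distort partner A, the 14.8 kcal/mol of electronic energy to distort partner B and the electronic interaction energy of -17.7 kcal/mol between them add up to the barrier of 12.4 kcal/mol in electronic energy above the separated molecules at B3LYP-D3(BJ)/def2-SVP in the gas phase.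

Where does the step end? Our step carries a reaction energy that comes to -35.5 kcal/mol in electronic energy between the minima at the two ends of the path at ωB97M-V/def2-TZVP//B3LYP-D3(BJ)/def2-SVP in the gas phase.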